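We start with what is drawn around the reacting atoms: `Fc1cc(F)cc([C:5]([CH:9]=[C:7]=[O:8])=[O:1])c1.C[C:2]#[CH:10]>>C[c:2]1[c:7](=[O:8])[cH:9][c:5](-c2cc(F)cc(F)c2)[o:1][cH:10]1`. C5 carries the carbonyl oxygen O1 and the 3,5-difluorophenyl group. It is also bonded to C9, which bears one hydrogen and is joined to C7, the carbon that holds O8. In propyne, C2 bears the methyl group and C10 bears the hydrogen. On our board O1-C10 and C7-C2 are the two new bonds, C5-C9 rises to a double bond, O1-C5 and C7-C9 drop to single bonds, and C2-C10 drops from a triple to a double bond. The product as drawn is a six-membered ring.

Now we swap one group: `C1CCC([C:5]([CH:9]=[C:7]=[O:8])=[O:1])C1.C[C:2]#[CH:10]>>C[c:2]1[c:7](=[O:8])[cH:9][c:5](C2CCCC2)[o:1][cH:10]1`. Here the cyclopentyl group stands on C5 in place of the 3,5-difluorophenyl group, and nothing else on the board changes. The varied group thus sits on an atom that forms no new bond, right next to O1, an atom that gains one.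

What should that swap do? The forecaster reasoned that the 3,5-difluorophenyl group would pull electron density out of the four atoms O1, C5, C9 and C7. It reasoned that this ring would also stabilise the negative charge gathering on that fragment as C7-C2 forms. It thought the cyclopentyl group would offer no way to spread such a charge. The forecaster expected some lost conjugation between the aryl ring and the carbonyl to temper the benefit. The forecaster concluded that the fluorinated aryl member should have the lower barrier.

Barriers are counted from the separated molecules; unless something else is named they are given in electronic energy, in the gas phase, at ωB97M-V/def2-TZVP//B3LYP-D3(BJ)/def2-SVP. On the direction of the effect, the blind forecast that the 3,5-difluorophenyl member would have the lower barrier holds: the barrier in electronic energy above the separated molecules at ωB97M-V/def2-TZVP//B3LYP-D3(BJ)/def2-SVP in the gas phase for the cyclopentyl member, 25.8 kcal/mol, is higher than that for the 3,5-difluorophenyl member, 24.3 kcal/mol. The blind forecast of 1.5 kcal/mol for the gap by which the 3,5-difluorophenyl member would lie below the other, both barriers taken in electronic energy above the separated molecules at ωB97M-V/def2-TZVP//B3LYP-D3(BJ)/def2-SVP in the gas phase, came out exactly right, which counts as a hit. For the pair on our board, the barrier in electronic energy above the separated molecules at ωB97M-V/def2-TZVP//B3LYP-D3(BJ)/def2-SVP in the gas phase of the 3,5-difluorophenyl member lies 1.5 kcal/mol below that of the cyclopentyl member.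

We take the saddle points next, and the two new bonds one at a time. By bond order is meant the Wiberg bond order in the IAO basis, at B3LYP-D3(BJ)/def2-SVP. Our next question is O1-C10, and with it the progress of both new bonds. The two members are about the same in the O1-C10 distance, the share of its change in bond order that O1-C10 has made and the share of its change in bond order that C7-C2 has made, all at the transition state. That leaves us one distance to compare, C7-C2. C7-C2 at the transition state of the cyclopentyl member, 2.14 Å, is longer than that bond at the transition state of the 3,5-difluorophenyl member, 2.09 Å. Inside a single member we can also rank the two bonds: C7-C2 is further along than O1-C10 at the transition state of the 3,5-difluorophenyl member. As for the place of the saddle point on the path, the transition state is early in both members.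

Now we look at where the step ends. The reaction energy in electronic energy between the separate, relaxed molecules of the two sides at ωB97M-V/def2-TZVP//B3LYP-D3(BJ)/def2-SVP in the gas phase for the cyclopentyl member, -56.3 kcal/mol, and that for the 3,5-difluorophenyl member, -55.6 kcal/mol, are about the same. A last pair of barriers goes on the board: the barrier in electronic energy above the separated molecules at B3LYP-D3(BJ)/def2-SVP in the gas phase for the 3,5-difluorophenyl member, 16.1 kcal/mol, is lower than that for the cyclopentyl member, 18.1 kcal/mol.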